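Notes for later, two reactions. The 4-fluorophenyl member is `Fc1ccc([N:4]=[N+:2]=[N-:3])cc1.O=C[CH:5]=[CH2:7]>>O=C[C@H:5]1[N:3]=[N:2][N:4](c2ccc(F)cc2)[CH2:7]1`, and the phenylsulfonyl member is `O=S(=O)(c1ccccc1)[N:4]=[N+:2]=[N-:3].O=C[CH:5]=[CH2:7]>>O=C[C@H:5]1[N:3]=[N:2][N:4](S(=O)(=O)c2ccccc2)[CH2:7]1`. The two reactions shown share their class: either one, taken from left to right as drawn, is a 1,3-dipolar cycloaddition of an azide to an alkene.

Same in both: the azide chain N4, N2, N3, and the aldehyde partner, with its aldehyde group on C5, its methylene end at C7, and the double bond C7-C5 between them. Left-hand side of each reaction: two separate molecules, the azide and the aldehyde. Right-hand side: one molecule, with a ring of five atoms, N4, N2, N3, C5, C7. Two bonds are new on the right: N4-C7 forms and N3-C5 forms. C7-C5 drops to a single bond, and so does N4-N2. Every pair of atoms bonded on the left is still bonded on the right, so no bond is gone. The plus charge drawn on N2 and the minus charge drawn on N3 are absent on the right-hand side, where the drawing has no formal charges.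

The one group that is changed is the group on N4. In the 4-fluorophenyl member, N4 is bonded to a carbon of a benzene ring, and the fluorine stands on the ring carbon opposite that one. In the phenylsulfonyl member, N4 is bonded to a sulfur that carries two doubly bonded oxygens and a phenyl ring. On the left-hand side this group stands on the end of the azide chain, and on the right-hand side on the ring nitrogen. Either way it stands directly on N4, an atom whose bonds change.

Either member's reaction energy is a difference between the separate, relaxed molecules of the two sides: right-hand side less left-hand side; the four reaction energies are electronic energies, computed for the gas phase; lower means more negative or less positive, and a lower member is named only where the two differ by more than 1.0 kcal/mol; the structures of reactants and products were optimised once, at B3LYP-D3(BJ)/def2-SVP, and both levels use them. At B3LYP-D3(BJ)/def2-SVP, -25.3 kcal/mol is computed as the reaction energy of the 4-fluorophenyl member, -24.0 kcal/mol as that of the phenylsulfonyl member; the two differ by 1.3 kcal/mol, with the 4-fluorophenyl member the lower. Taken at ωB97M-V/def2-TZVP, the reaction energy is -27.7 kcal/mol in the 4-fluorophenyl member's case and -26.8 kcal/mol in the phenylsulfonyl member's; neither is named as the lower, since 0.9 kcal/mol is too close to call. On paper, the phenylsulfonyl member's reaction forwards and the 4-fluorophenyl member's backwards add up to an exchange, whose energy is the phenylsulfonyl member's reaction energy less the 4-fluorophenyl member's. The shifts from B3LYP-D3(BJ)/def2-SVP to ωB97M-V/def2-TZVP are -2.4 kcal/mol (the 4-fluorophenyl member) and -2.8 kcal/mol (the phenylsulfonyl member); with its sign, the difference is +1.3 kcal/mol before and +0.9 kcal/mol after the change, 0.4 kcal/mol apart. Within the class (837 counted pairs from 758 reactions), the median shift of a reaction energy is 2.8 kcal/mol in size, the median change of a difference 0.4 kcal/mol; eight in ten differences change by 1.0 kcal/mol or less; of 574 pairs with a lower member at B3LYP-D3(BJ)/def2-SVP, that member is still the lower at ωB97M-V/def2-TZVP in 482, the other one in 3, and the call is too close in 89; this pair was itself counted for the class. If a pair is a new one of this class, the difference at B3LYP-D3(BJ)/def2-SVP serves as the estimate at ωB97M-V/def2-TZVP, to within 1.0 kcal/mol eight times out of ten; in 482 of the 574 ranked pairs the lower member stays the same; one reaction energy alone shifts by 2.8 kcal/mol in the median, at least double the 0.4 kcal/mol of a difference; the accuracy of either level is not what these counts test. In this pair the difference changes by 0.4 kcal/mol, within the rule's 1.0 kcal/mol; the ranking that can be given at B3LYP-D3(BJ)/def2-SVP, with the 4-fluorophenyl member lower, is too close to call at ωB97M-V/def2-TZVP.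

How often such an estimate holds was counted on some computed cases of the class; for further cases it may hold less often.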